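Notes to self on one step: `N#Cc1cccc([C:4]#[N+:9][O-:8])c1.C[C:2]#[C:5]C=O>>C[c:2]1[c:4](-c2cccc(C#N)c2)[n:9][o:8][c:5]1C=O`.

Start with the drawing. C4 carries a benzene ring, and that ring has a cyano group meta to C4. C4 is triple-bonded to N9, which has the formal plus charge, and N9 is bonded to O8, which has the formal minus charge. In the alkyne `C[C:2]#[C:5]C=O`, C2 carries a methyl group and C5 carries a formyl group. The bonds that form are C4-C2 and O8-C5, so the carbon with the benzene ring meets the carbon with the methyl group, and the oxygen meets the carbon with the formyl group. The product `C[c:2]1[c:4](-c2cccc(C#N)c2)[n:9][o:8][c:5]1C=O` has a ring of five atoms, made of C2, C4, N9, O8 and C5, with the methyl group on C2, the benzene ring on C4 and the formyl group on C5.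

As drawn, from left to right, this step is a 1,3-dipolar cycloaddition of a nitrile oxide to an alkyne.

The saddle point and the minima on both sides were optimised at B3LYP-D3(BJ)/def2-SVP in gas phase, and the other levels here are single points on those structures. At the saddle point, the reacting atoms form a ring of five atoms.

Open questions: how high is the barrier at the level of the geometry, what reaction energy goes with it, and how far do these numbers differ at the other two levels?

Unless the sentence names something else, read every energy as electronic energy at B3LYP-D3(BJ)/def2-SVP in the gas phase and every barrier as measured from the separated molecules.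

The calculation gives the step an 11.3 kcal/mol barrier above the separated molecules, in electronic energy at B3LYP-D3(BJ)/def2-SVP in the gas phase. For the step as a whole, the computed result is a reaction energy of -81.6 kcal/mol between the separate, relaxed molecules of the two sides, in electronic energy at B3LYP-D3(BJ)/def2-SVP in the gas phase.

On to the next basis set, as single points on the same structures: here the step comes out with a 13.5 kcal/mol barrier above the separated molecules, in electronic energy at B3LYP-D3(BJ)/def2-TZVP//B3LYP-D3(BJ)/def2-SVP in the gas phase. From one side of the step to the other, there is a reaction energy of -74.7 kcal/mol between the separate, relaxed molecules of the two sides, in electronic energy at B3LYP-D3(BJ)/def2-TZVP//B3LYP-D3(BJ)/def2-SVP in the gas phase. Set against B3LYP-D3(BJ)/def2-SVP, B3LYP-D3(BJ)/def2-TZVP//B3LYP-D3(BJ)/def2-SVP raises the barrier, counted from the separated molecules, by 2.2 kcal/mol; both barriers are in electronic energy in the gas phase.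

The remaining level, again as single points on those structures, shows the step with a 9.1 kcal/mol barrier above the separated molecules, in electronic energy at B3LYP-D3(BJ)/6-31G(d)//B3LYP-D3(BJ)/def2-SVP in the gas phase. Across the whole step, the calculation arrives at a reaction energy of -84.8 kcal/mol between the separate, relaxed molecules of the two sides, in electronic energy at B3LYP-D3(BJ)/6-31G(d)//B3LYP-D3(BJ)/def2-SVP in the gas phase. Set against B3LYP-D3(BJ)/def2-SVP, B3LYP-D3(BJ)/6-31G(d)//B3LYP-D3(BJ)/def2-SVP lowers the barrier, counted from the separated molecules, by 2.2 kcal/mol; both barriers are in electronic energy in the gas phase.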